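The question is which bonds change in `C[C@@:10](Oc1ccccc1)([N@@H+:5](C1CCN(c2cccc(-c3ccc4c(c3)OCCO4)c2C#N)CC1)[C@H]1C[C@@H](O)C1)[O-:9].[O:7]=[c:2]1[nH:1]cccc1>>C1[C@H](C[C@H]1[N:5](C1CCN(c2c(c(ccc2)-c2cc3c(OCCO3)cc2)C#N)CC1)[C@:10](C)([OH:9])Oc1ccccc1)O.[c:2]1([n:1]cccc1)[OH:7]`, what the transition state looks like and how high the barrier is.

C10 carries a methyl group, a phenoxy group, the oxygen O9 with a formal negative charge and the nitrogen N5 with a formal positive charge. N5 bears H5 and two rings, one of which holds a hydroxyl group. In the pyridone, H1 sits on the ring nitrogen N1, and the neighbouring C2 bears the carbonyl oxygen O7. Two bonds form, O9-H1 and H5-O7, and two break, N5-H5 and N1-H1. In the drawn products, N5 carries no hydrogen, O9 is a hydroxyl oxygen on C10, and O7 is a hydroxyl oxygen on the ring.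

The change drawn is a proton relay through 2-pyridone which converts a zwitterionic tetrahedral adduct into the neutral one.

From the structures alone the forecaster reasoned that separated charges on nearby atoms would be very costly. It expected little heavy-atom reorganisation to be needed, so the barrier should be low. The forecaster reasoned that O9 would be the strongest driving site, so H1 should move first. It expected a clearly stretched N1-H1 in the transition state. H5 should remain mostly on N5, with H5-O7 a short contact tightened by growing negative charge on O7.

Now the geometries, taken side by side. In the reactants the bonds that break appear as N5-H5 at 1.04 Å at the path's start and N1-H1 at 1.05 Å at the path's start. The optimised saddle point has an O9-H1 distance of 1.14 Å and H5-O7 at 1.52 Å and N5-H5 at 1.09 Å and N1-H1 at 1.37 Å at the saddle. As for the oxygen of the pyridone, the forecast of 1.50 Å for H5-O7 is 0.02 Å shorter than the calculated value. The forecast of 1.25 Å for N1-H1 is 0.12 Å shorter than the calculated value. The products carry O9-H1 at 0.99 Å in the path's last minimum and H5-O7 at 1.00 Å at the product end.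

How far has each bond changed in that one picture? GFN2-xTB supplied the Wiberg bond orders. The two bonds that form show a bond order of 0.53 for O9-H1 at the transition state and a bond order of 0.17 for H5-O7. The two bonds that break show a bond order of 0.71 for N5-H5 and a bond order of 0.34 for N1-H1. Among the heavy atoms around them, the calculation gives a bond order of 1.12 for C10-O9, a bond order of 0.80 for N5-C10 and a bond order of 1.39 for O7-C2.

The energies remain.

Energies and geometries rest on a neural network potential, OrbMol v2.

Gas-phase electronic energy is meant, measured from the minimum at the start of the path, except where stated; at the start of the path the molecules lie together as one complex.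

The step has a barrier that comes to 4.3 kcal/mol. The blind guess of 2.5 kcal/mol for the barrier lies 1.8 kcal/mol under the calculated value. The overall balance is a -1.3 kcal/mol reaction energy from one end of the path to the other, the products lying together as one complex. One initial conformer underlies the barrier. The potential mimics ωB97M-V in def2-TZVPD. To match DFT on steps of this kind, the energy of the saddle point was lowered by three tenths of a kcal/mol.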